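How high is the barrier when the saturated ring of this flavone derivative begins to move? The structure is `c1cc(Cl)c(cc1)-c1cc(c2c(O)cc(O)[c:1]([C@H:9]3[C@@H:2]([OH:3])[CH2:5][CH2:4][N:6]([CH2:7]3)[CH3:8])c2o1)=O`. The moving part is the ring C4-C5-C2-C9-C7-N6. Its nitrogen N6 carries the methyl carbon C8, C2 carries the hydroxyl oxygen O3, and C9 is bonded to C1 of the flavone system, whose phenyl substituent bears a chlorine. The motion is a piperidine ring passing out of its chair. A chair stands at the start and a twist-boat at the end. Both energies and geometries were obtained with OrbMol v2, a neural network potential. The chair is the one in which O3 on C2 is axial, C1 on C9 is equatorial and C8 on N6 is equatorial. The path starts from this chair, which need not be the lower one.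

The forecaster read the start as a well-placed chair, with only the axial O3 paying a little. O3 appeared to lie near the neighbouring phenol hydroxyl and the ring oxygen of the aryl system, and the forecaster took a hydrogen bond across that gap as a further stabilisation of the start. The motion was thought to strain that contact unless the aryl group rotated to follow it. The forecaster began from the ordinary cost of taking a plain nitrogen ring to a twist-boat and placed the barrier slightly above the ordinary value, reasoning that flattening the torsions around C2-C9 would push the ortho-substituted aryl group towards eclipsing with O3 and the ring hydrogens just as the hydrogen bond stretched. The twist-boat seemed to offer compensations: C2 and N6 lie opposite each other, so O3 could come nearer the nitrogen lone pair, its axial contacts could ease, and the nitrogen could adjust its methyl group. These gains were judged roughly to cancel the lost contact, which left the end near the ordinary value.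

Barriers count from the starting minimum, as gas-phase electronic energy, unless noted. The calculation shows an 11.7 kcal/mol barrier in electronic energy. The path was traced from one starting conformer. The guess of 10.8 kcal/mol for the barrier in electronic energy ended up 0.9 kcal/mol too low. With vibrational terms included, the figure becomes 11.6 kcal/mol as the free energy of activation at 298 K (low modes after Grimme). The end lies 6.8 kcal/mol above the start in electronic energy. The forecast of 5.0 kcal/mol for the end minus the start in electronic energy came out 1.8 kcal/mol too low. In free energy at 298 K the end lies at 6.9 kcal/mol against the start. The same summit gives a return barrier of 4.9 kcal/mol in electronic energy. Every bond of the drawing persists along the path, and the change lies in the torsions of the ring. The potential imitates ωB97M-V/def2-TZVPD. Geometric readings follow the ring and its nitrogen along this path. The ring's puckering amplitude goes from 0.58 Å in the chair to 0.61 Å at the top of the barrier and to 0.79 Å in the twist-boat. The sum of the three bond angles at N6 reads 336° at the top of the barrier, against about 330° in the chair and about 335° in the twist-boat. This is the first leg of a ring inversion; the way on to the other chair was not computed.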